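The alkene `C[CH:9]=[CH2:10]` carries a methyl group on C9, and C10 is a methylene end. The peracid `N#Cc1cccc([C:1](=[O:3])[O:5][OH:6])c1` holds the hydrogen H6 on O6; O6 is bonded to O5, O5 to the carbonyl carbon C1, and C1 to a benzene ring that bears a cyano group in the meta position. The products are `C[C@H:9]1[CH2:10][O:6]1` and `N#Cc1cccc([C:1]([OH:3])=[O:5])c1`. Comparing the two sides, C10-O6, C9-O6 and H6-O3 form, and O6-H6 and O6-O5 break. C10-C9 drops to a single bond, C1-O3 drops to a single bond, and O5-C1 rises to a double bond. The step drawn here, read from left to right, is an epoxidation of an alkene by a peracid (the Prilezhaev reaction).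

The saddle point and the minima on both sides were optimised at B3LYP-D3(BJ)/def2-SVP, and every other level here is a single point on those geometries. How high is the barrier at the level of the geometry? What do the other levels give on the same structures, and how far do their numbers differ from it?

For the energies, unless something else is named, an energy here is an electronic energy at B3LYP-D3(BJ)/def2-SVP in the gas phase and a barrier is counted from the separated molecules. The step faces a 10.7 kcal/mol barrier above the separated molecules, in electronic energy at B3LYP-D3(BJ)/def2-SVP in the gas phase. A change of basis set alone gives an 8.4 kcal/mol barrier above the separated molecules, in electronic energy at B3LYP-D3(BJ)/6-31G(d)//B3LYP-D3(BJ)/def2-SVP in the gas phase. The next level, with another functional on the original basis set, gives a 14.1 kcal/mol barrier above the separated molecules, in electronic energy at PBE0-D3(BJ)/def2-SVP//B3LYP-D3(BJ)/def2-SVP in the gas phase. The remaining level brings a 20.0 kcal/mol barrier above the separated molecules, in electronic energy at ωB97X-D/def2-SVP//B3LYP-D3(BJ)/def2-SVP in the gas phase.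

Now the reaction energies, taken in the same order of levels. The calculation finds a -49.6 kcal/mol reaction energy between the separate, relaxed molecules of the two sides, in electronic energy at B3LYP-D3(BJ)/def2-SVP in the gas phase. With the change of basis set comes a -48.3 kcal/mol reaction energy between the separate, relaxed molecules of the two sides, in electronic energy at B3LYP-D3(BJ)/6-31G(d)//B3LYP-D3(BJ)/def2-SVP in the gas phase. The next level gives a -55.0 kcal/mol reaction energy between the separate, relaxed molecules of the two sides, in electronic energy at PBE0-D3(BJ)/def2-SVP//B3LYP-D3(BJ)/def2-SVP in the gas phase. The remaining level gives a -55.2 kcal/mol reaction energy between the separate, relaxed molecules of the two sides, in electronic energy at ωB97X-D/def2-SVP//B3LYP-D3(BJ)/def2-SVP in the gas phase.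

How far does each barrier stand from the one at the level of the geometry? For the change of basis set, from B3LYP-D3(BJ)/def2-SVP to B3LYP-D3(BJ)/6-31G(d)//B3LYP-D3(BJ)/def2-SVP the barrier, counted from the separated molecules, falls by 2.3 kcal/mol; both barriers are in electronic energy in the gas phase. For the next level, from B3LYP-D3(BJ)/def2-SVP to PBE0-D3(BJ)/def2-SVP//B3LYP-D3(BJ)/def2-SVP the barrier, counted from the separated molecules, rises by 3.4 kcal/mol; both barriers are in electronic energy in the gas phase. For the remaining level, from B3LYP-D3(BJ)/def2-SVP to ωB97X-D/def2-SVP//B3LYP-D3(BJ)/def2-SVP the barrier, counted from the separated molecules, rises by 9.3 kcal/mol; both barriers are in electronic energy in the gas phase.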